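`C[C:7](c1ccccc1)=[N+:8]=[N-:5].N#C[C:9]#[CH:1]>>C[C@:7]1(c2ccccc2)[N:8]=[N:5][CH:1]=[C:9]1C#N`

`CC(=O)[C:7](C)=[N+:8]=[N-:5].N#C[C:9]#[CH:1]>>CC(=O)[C@@:7]1(C)[N:8]=[N:5][CH:1]=[C:9]1C#N`

The two reactions shown share their class: either one, taken from left to right as drawn, is a 1,3-dipolar cycloaddition of a diazo compound to an alkyne.

The single change between the two structures is one group: a phenyl group in the phenyl member, an acetyl group, attached through its carbonyl carbon, in the acetyl member. The left-hand side of each reaction holds two separate molecules. One is the diazo compound, in which C7 bears a methyl group and is doubly bonded to N8, and N8 is doubly bonded to the terminal N5; N8 carries a positive formal charge and N5 a negative one. The other is the alkyne, whose carbon C9 bears a cyano group and whose carbon C1 bears a hydrogen. The right-hand side of each reaction holds one molecule with a five-membered ring of C7, N8, N5, C1 and C9, free of formal charges. It has two bonds that the left-hand side has not: C7-C9 and N5-C1. The double bond C7-N8 drops to a single bond, and the triple bond C9-C1 drops to a double bond. On both sides the changed group sits directly on C7, an atom whose bonds change; on the right-hand side C7 is a ring carbon.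

Structures are not part of the comparison: reactants and products are those optimised at B3LYP-D3(BJ)/def2-SVP for both levels; the four reaction energies are electronic energies, computed for the gas phase; lower means further towards the negative; at 1.0 kcal/mol or less apart, two reaction energies are too close to call; both reaction energies are defined alike: the difference between the separate, relaxed molecules of the two sides, with the left-hand side subtracted.

The phenyl member's reaction energy at M06-2X/def2-TZVP amounts to -49.3 kcal/mol, the acetyl member's to -44.4 kcal/mol: a difference of 4.9 kcal/mol, and the phenyl member lies lower.

For the reaction energy at ωB97M-V/def2-TZVP the calculation returns -55.4 kcal/mol for the phenyl member and -49.8 kcal/mol for the acetyl member: a difference of 5.6 kcal/mol, and the phenyl member lies lower.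

Run the acetyl member's reaction forwards and the phenyl member's backwards, on paper: the energy of that exchange is the acetyl member's reaction energy less the phenyl member's.

Between M06-2X/def2-TZVP and ωB97M-V/def2-TZVP the shifts in reaction energy are -6.1 kcal/mol for the phenyl member, -5.4 kcal/mol for the acetyl member; the difference between the two changes by 0.7 kcal/mol, from +4.9 kcal/mol to +5.6 kcal/mol.

The count for this class covers 329 pairs built from 315 reactions: by size, reaction energies shift by 5.1 kcal/mol in the median and differences change by 0.4 kcal/mol; eight in ten differences change by no more than 0.7 kcal/mol; for the 261 pairs that can be ranked at M06-2X/def2-TZVP, the ranking at ωB97M-V/def2-TZVP is the same in 254, reversed in none and too close to call in 7; that count includes this pair.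

On a further pair from this class, carry the difference at M06-2X/def2-TZVP over unchanged; eight times out of ten the difference at ωB97M-V/def2-TZVP lies within 0.7 kcal/mol of that; the ranking is kept in 254 of 261 ranked pairs; one reaction energy alone shifts by 5.1 kcal/mol in the median, at least double the 0.4 kcal/mol of a difference; what is measured is the change of level, not the error of either level.

Carried over unchanged, this pair's difference would be off by 0.7 kcal/mol, within the 0.7 kcal/mol allowed; and the phenyl member keeps the lower reaction energy from M06-2X/def2-TZVP to ωB97M-V/def2-TZVP.

How often such an estimate holds was counted on some computed cases of the class; for further cases it may hold less often.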